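`C1CC1C1([S@@H+:9][SiH2-:7])CC1>>C1CC1C1([S:9][SiH3:7])CC1`

`CC(C)(C)C1([S@@H+:9][SiH2-:7])CC1>>CC(C)(C)C1([S:9][SiH3:7])CC1`

As drawn, from left to right, either reaction is a shift of a hydrogen from sulfur to silicon in the Lewis adduct of a silylene with a single thiol molecule, the second half of the insertion into the S-H bond, computed in the gas phase.

The single change between the two structures is one group on a cyclopropane ring carbon: a cyclopropyl group in the cyclopropyl member, a tert-butyl group in the tert-butyl member. In each reactant, S9 carries a formal positive charge and is bonded to H9, Si7 and that ring carbon, while Si7 carries a formal negative charge and two hydrogens of its own. In both reactions, the Si7-H9 bond forms and the S9-H9 bond breaks in the same step. The changed group stands on the ring carbon next to S9, an atom that loses a bond; that ring carbon keeps all four of its bonds. Each product is a neutral molecule in which S9 joins the ring carbon to Si7, and Si7 bears three hydrogens, the former H9 among them.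

Two barriers that lie 1.0 kcal/mol or less apart count as too close to call; the numbers compared are electronic energies at B3LYP-D3(BJ)/def2-SVP; both media use one set of geometries, optimised in the gas phase; a barrier means, for both members, the height above the reactant at its lowest located minimum. For the cyclopropyl member the barrier in the gas phase is 16.1 kcal/mol, for the tert-butyl member it is 17.5 kcal/mol: the two lie 1.4 kcal/mol apart, and the cyclopropyl member has the lower barrier. In a conductor-like polarizable continuum model of toluene one finds a barrier of 18.5 kcal/mol for the cyclopropyl member and of 19.4 kcal/mol for the tert-butyl member; at 0.9 kcal/mol apart the two are too close to call. The change from the gas phase to the conductor-like model of toluene moves the cyclopropyl member's barrier by +2.4 kcal/mol and the tert-butyl member's by +1.9 kcal/mol; the tert-butyl member's barrier less the cyclopropyl member's makes a gap of +1.4 kcal/mol before the change and of +0.9 kcal/mol after, a move of 0.5 kcal/mol. Taking the counted pairs of the class together, 123 pairs of 117 reactions, the median size of a barrier's move is 2.1 kcal/mol, that of a gap's move 0.2 kcal/mol; 0.4 kcal/mol or less is the move of eight gaps in ten; of the 50 pairs with a called gap in the gas phase the order is the same in the conductor-like model of toluene for 43, the other way round for none and too close to call for 7; this pair is among those counted. If a further pair of this class is in question, the gap in the conductor-like model of toluene is usually found within 0.4 kcal/mol of the gap in the gas phase; the barriers themselves move at least twice as far: 2.1 kcal/mol in the median against 0.2 kcal/mol; what is counted is what the change of medium does to a pair's gap, not the error of the continuum model. Worked on this pair: a move of 0.5 kcal/mol, beyond the allowance of 0.4 kcal/mol; and the order that is called in the gas phase cannot be called in the conductor-like model of toluene.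

How often such an estimate holds was counted on some computed cases of the class; for further cases it may hold less often.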